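Note to self: an amine carbon carrying an ethyl group and an isopropenyl group meets formaldehyde, `[O:5]=[CH2:1].C=C(C)[CH:3]([NH2:8])[CH2:2]C>>[H]/[N:8]=[CH:3]/C(=C)C.C[CH2:2][CH2:1][OH:5]`. The class of this step gathers steps that start from two molecules, drawn from a public data set and recomputed alike, in each of which, as here, a carbon-carbon bond forms, a hydrogen-oxygen bond forms, a carbon-carbon bond breaks, a hydrogen-nitrogen bond breaks, a carbon-nitrogen single bond becomes a double bond and a carbon-oxygen double bond becomes a single bond. The class takes in which changing bonds share an atom and leaves out all else in a structure; in size the members go up to 10 non-hydrogen atoms.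

The amine is a primary one. C3 carries the nitrogen N8, one hydrogen, the isopropenyl group and the ethyl group, whose methylene carbon is C2. N8 carries H8 and a second hydrogen. In formaldehyde, C1 bears two hydrogens and is double-bonded to O5, and O5 bears no hydrogen. C2-C3 breaks, which takes the ethyl group off C3, and C1-C2 forms, which puts that group on the formaldehyde carbon. N8-H8 breaks and O5-H8 forms. C3-N8 rises to a double bond, and C1-O5 drops to a single bond. At the saddle point the reacting atoms C1, C2, C3, N8, H8 and O5 form a ring of six atoms. The products are an imine, with C3 now bearing one hydrogen beside the isopropenyl group and N8 bearing one hydrogen, and propanol, whose hydroxyl hydrogen is H8.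

Both barriers are electronic energies in the gas phase, counted from the separated molecules, on geometries from B3LYP-D3(BJ)/def2-SVP. This step's barrier is 63.3 kcal/mol at M06-2X/def2-TZVP and 65.5 kcal/mol at ωB97M-V/def2-TZVP: it moves by +2.2 kcal/mol. The class's own record, 98 steps computed alike: a median move of +1.6 kcal/mol, eight of ten from +0.6 kcal/mol to +2.7 kcal/mol: this step lies inside that span. For a next step of this class computed alike, add the class's median to its barrier at M06-2X/def2-TZVP and allow 1.1 kcal/mol either way for the barrier at ωB97M-V/def2-TZVP: the sum lay that near in eight of ten or more of the steps counted. Left as it stands, this step's 63.3 kcal/mol at M06-2X/def2-TZVP lies 2.2 kcal/mol from its barrier at ωB97M-V/def2-TZVP; the sum with the median, 64.9 kcal/mol, is 0.6 kcal/mol off, within the allowance. This step is itself among the 98 steps counted.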